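I start with the step as drawn, `CCC[C:8]#[N+:7][S-:6].NC(=O)[CH:4]=[CH2:2]>>CCC[C:8]1=[N:7][S:6][CH2:2][C@@H:4]1C(N)=O`, and I list the bonds. C8-C4 has to form. S6-C2 has to form. C4-C2 drops to a single bond. C8-N7 is drawn triple on the left and double on the right. That is my whole list of changes.

Now the atoms. In the left partner, C8 carries a propyl chain and is joined to N7, and N7 is joined to S6. N7 has a formal plus charge and S6 a formal minus charge. The open ends of this chain are S6 and C8. In the other partner, C4 bears the amide group and C2 is the methylene end. I pair them up from the drawing: C8 ends up bonded to C4, and S6 ends up bonded to C2. The propyl chain stays on C8 and the amide group stays on C4. The product as drawn holds a five-membered ring. It carries no formal charges.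

The step drawn here, read from left to right, is a 1,3-dipolar cycloaddition of a nitrile sulfide to an alkene.

I have four things to settle. How high is the barrier? Where along the path does the transition state lie? Do C8-C4 and S6-C2 change together, or one after the other? Does the path run in one stage, or in several?

I walk the path from the reactant end, and I fix my conventions for that walk: energies are given in electronic energy at B3LYP-D3(BJ)/def2-SVP in the gas phase, unless something else is named, and a barrier is counted from the complex of the two partners. For the bonds, charges are IAO charges and bond orders are Wiberg bond orders in the IAO basis.

I take the overall shape of the path. The path runs in one stage. Then I locate the saddle point. The transition state lies at 43% of the stretch of the path in which the bonds change. Judged by how far the bond changes have come, the transition state is early.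

I want its height. The calculation gives an 11.3 kcal/mol barrier in electronic energy above the complex of the two partners at B3LYP-D3(BJ)/def2-SVP in the gas phase. Beside it I set a 13.1 kcal/mol barrier in electronic energy above the complex of the two partners at ωB97M-V/def2-TZVP//B3LYP-D3(BJ)/def2-SVP in the gas phase.

Now the two new bonds at that saddle point. Where does each one stand? At the transition state, S6-C2 and C8-C4 are about equally far along.

I move on along the path and read the distance between C8 and C4 and the distance between S6 and C2 at one point: at 49% of the stretch of the path in which the bonds change the electronic energy at B3LYP-D3(BJ)/def2-SVP in the gas phase is 10.9 kcal/mol above the complex of the two partners, with C8-C4 at 2.17 Å (bond order 0.35), S6-C2 at 2.55 Å (0.40).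

Where does each new bond reach the midpoint of its change? S6-C2 reaches half of its change at 55% of the stretch of the path in which the bonds change, and C8-C4 reaches half of its change at 57% of that stretch.

I go on and read the same two distances at one more point: at 96% of the stretch of the path in which the bonds change the electronic energy at B3LYP-D3(BJ)/def2-SVP in the gas phase is 20.8 kcal/mol below the complex of the two partners, with C8-C4 at 1.59 Å (bond order 0.92), S6-C2 at 2.11 Å (0.88).

At 96% of that stretch the path is not yet at its end: the energy there lies 10.0 kcal/mol above the minimum at the product end of the path. I end on a -30.8 kcal/mol reaction energy in electronic energy between the minima at the two ends of the path at B3LYP-D3(BJ)/def2-SVP in the gas phase. This step's reaction energy is better taken from ωB97M-V/def2-TZVP, which on the same geometries gives -39.6 kcal/mol.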